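`C[SiH:9](C)[C:3](c1ccc(C#N)cc1)=[O:5]`

Look at what is attached where. The carbonyl carbon C3 carries a benzene ring on one side and a silicon on the other, and that silicon, Si9, bears one hydrogen and two methyl groups. The benzene ring has a cyano group at the position opposite C3. The carbonyl oxygen O5 has C3 as its one partner. The step as drawn is `C[SiH:9](C)[C:3](c1ccc(C#N)cc1)=[O:5]>>C[SiH:9](C)[O:5][C:3]c1ccc(C#N)cc1`. As drawn, from left to right, this step is a 1,2-shift of silicon from carbon to oxygen in an acylsilane.

On the left stands the acylsilane, with Si9 bonded directly to the carbonyl carbon. On the right stands a siloxycarbene, an isomer of it, in which the chain runs from silicon through oxygen to carbon. The new bond on the product side is Si9-O5. The bond that is gone is Si9-C3. C3-O5, drawn double on the left, drops to a single bond. On the right, C3 has two neighbours as drawn, O5 and the ring carbon, and it carries no hydrogen. O5 has two neighbours as well, C3 and Si9.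

The comparison is of electronic energies in the gas phase; by reaction energy is meant the difference between the reactant and the product, each at its lowest located minimum; the geometries come from B3LYP-D3(BJ)/def2-SVP and stay the same at both levels. The reaction energy of this step is 30.4 kcal/mol at B3LYP-D3(BJ)/def2-SVP, 26.8 kcal/mol at B3LYP-D3(BJ)/def2-TZVP; the shift is -3.6 kcal/mol. Among the 105 steps counted for this class, the shift has a median of -3.7 kcal/mol, eight of ten from -4.2 kcal/mol to -3.3 kcal/mol; among those counted, this step lies inside that span. With a further step of this class in hand, the reaction energy at B3LYP-D3(BJ)/def2-TZVP is estimated as the one at B3LYP-D3(BJ)/def2-SVP less 3.7 kcal/mol; the margin is 0.5 kcal/mol, as far as that span reaches from the median; the margin is on the shift between the two levels alone, not on how accurate either level is. On this step: 30.4 kcal/mol less 3.7 kcal/mol gives 26.7 kcal/mol; the calculation at B3LYP-D3(BJ)/def2-TZVP has 26.8 kcal/mol, 0.1 kcal/mol away, inside the margin.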